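At the saddle point of `[H]/[N:9]=[CH:5]\C.C=[CH:6][CH:8](C)[NH2:4]>>[H]/[N:4]=[CH:8]/C.C=[CH:6][CH:5](C)[NH2:9]`, six reacting atoms form the ring in which the bonds change: C5, C6, C8, N4, H4 and N9. A carbon-carbon bond forms, a hydrogen-nitrogen bond forms, a carbon-carbon bond breaks, a hydrogen-nitrogen bond breaks, a carbon-nitrogen single bond becomes a double bond and a carbon-nitrogen double bond becomes a single bond: this step and the other members of its class, steps that start from two molecules, taken from a public data set and computed anew, share this pattern of bonds. Of a structure only the changing bonds, and which of them have an atom in common, decide on membership; 10 non-hydrogen atoms is the largest member's size.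

One molecule is ethanimine: N9 carries one hydrogen, C5 carries one hydrogen and a methyl group, and the two atoms share a double bond, drawn with the hydrogen on N9 and the methyl group on the same side. The other molecule is an allylic primary amine. Its C8 carries a hydrogen, a methyl group, the nitrogen N4 and a vinyl group attached through C6, and C6 carries a hydrogen and the methylene end. N4 carries two hydrogens, one of them H4. C6-C8 breaks. H4-N4 breaks. C5-C6 forms. N9-H4 forms. C8-N4 rises to a double bond, and C5-N9 drops to a single bond. In the new amine, C5 bears the vinyl group, the methyl group and a hydrogen, and N9 bears two hydrogens, the former H4 among them. In the new imine, N4 keeps one hydrogen, and that hydrogen and the methyl group on C8 are drawn on opposite sides of the double bond.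

The two barriers are taken from the separated molecules; one level serves throughout, B3LYP-D3(BJ)/def2-SVP in the gas phase, for geometries and harmonic frequencies too; in this class two molecules meet at the saddle point. No vibration is ever at rest; what all of them keep at absolute zero is the zero-point energy, and its change enters the barrier. The electronic barrier of this step, 54.0 kcal/mol, becomes 51.8 kcal/mol with zero-point energy: the correction amounts to -2.2 kcal/mol. 91 steps counted for the class: a median correction of -1.6 kcal/mol, four in five between -3.0 kcal/mol and -0.1 kcal/mol; this step's correction lies inside that range. On a further step of the class take 1.6 kcal/mol off the electronic barrier and keep a margin of 1.5 kcal/mol: that held in at least four of five counted steps. On this step the rule predicts 52.4 kcal/mol, the calculation finds 51.8 kcal/mol, 0.6 kcal/mol away, inside the margin. With the geometries unchanged, a better level, ωB97M-V/def2-TZVP, gives this step an electronic barrier of 67.8 kcal/mol.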